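A forecaster looking at this step had the two structures, the bonds that change, the level and the medium before it, and no number of the calculation. The step as drawn is `O=C1CC[N+:2](=[CH2:1])[N-:7]1.CC(=O)O[CH:6]=[CH2:8]>>CC(=O)O[C@@H:6]1[N:7]2C(=O)CC[N:2]2[CH2:1][CH2:8]1`. As drawn, from left to right, this step is a 1,3-dipolar cycloaddition of an azomethine imine to an alkene. Partner A is `[CH2:1]=[N+:2]1CCC(=O)[N-:7]1`, which bears C1, N2 and N7, and partner B is `[CH2:8]=[CH:6]OC(C)=O`, which bears C6 and C8.

Partner A contains a five-membered ring with a carbonyl group in it. N2 carries the formal positive charge and a double bond to the exocyclic methylene carbon C1. N7 carries the formal negative charge and is bonded to N2 and to the carbonyl carbon. In partner B, C6 bears the acetoxy group and a double bond to the terminal carbon C8. Two bonds form, C1-C8 and N7-C6. C1-N2 drops to a single bond, and C8-C6 drops to a single bond. In the product, C6 keeps the acetoxy group and is bonded to both N7 and C8.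

From these structures the forecaster reasoned that C1 would be the electrophilic end of partner A and N7 the nucleophilic end. It reasoned that the ester oxygen of partner B would push a lone pair into the double bond and make C8 the nucleophilic end. C6 should then accept electron density. The forecaster expected the interaction of C1 with C8 to dominate and expected C1-C8 to be the shorter forming distance. It thought that amide conjugation would dampen the nucleophilicity of N7 and would keep N7-C6 clearly longer. The forecaster judged partner A a stabilised and fairly reactive dipole and partner B a modestly activated alkene. It expected a barrier above that of a very fast addition and beneath that of an unactivated one. The forecaster concluded that the transition state should be early. It expected the new bonds to be still long there and the dipole to have only started to pyramidalize, and it expected a strongly exothermic ring closure beyond that point.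

The geometry of the saddle point comes next. The path has a single stage, and the saddle point between the two sides has a single imaginary frequency of 395i cm-1. The optimised structure has C1-C8 measuring 2.14 Å at the transition state. The forecast of 2.18 Å for C1-C8 proved 0.04 Å too long, which counts as a hit. The other new contact in this structure shows N7-C6 measuring 2.28 Å. The forecast of 2.50 Å for N7-C6 proved 0.22 Å too long. Ring closure then brings C1-C8 measuring 1.55 Å at the product end of the path, with N7-C6 measuring 1.43 Å. The motion across the saddle point divides between the two contacts: of the stretching of the two forming bonds in the imaginary mode, C1-C8 makes up 75%, and of the stretching of the two forming bonds in the imaginary mode, N7-C6 makes up 25%.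

To gauge how far the bonds have come, the bond orders are of Wiberg's kind, in the IAO basis and the charges are IAO charges, at B3LYP-D3(BJ)/def2-SVP. The transition state carries a bond order of 0.41 for C1-C8 at the transition state and a bond order of 0.26 for N7-C6. The two drawn double bonds show a bond order of 1.37 for C1-N2 and a bond order of 1.50 for C8-C6. Expressed as progress, C1-C8 has made 41% of its change in bond order, and N7-C6 has made 26% of its change in bond order. The two forming bonds have made 34% of their change in bond order on average. The blind forecast that the transition state would be early holds: the transition state is early.

The two partners can also be compared through their frontier orbitals. Partner A has the HOMO of partner A at -6.2 eV at B3LYP-D3(BJ)/def2-SVP and the LUMO of partner A at -1.7 eV at B3LYP-D3(BJ)/def2-SVP. Partner B has the HOMO of partner B at -7.0 eV at B3LYP-D3(BJ)/def2-SVP and the LUMO of partner B at -0.5 eV at B3LYP-D3(BJ)/def2-SVP. The gap from the HOMO of partner A to the LUMO of partner B at B3LYP-D3(BJ)/def2-SVP, 5.7 eV, is larger than the gap from the HOMO of partner B to the LUMO of partner A at B3LYP-D3(BJ)/def2-SVP, 5.3 eV. Between the partners at the saddle point, partner B has given up 0.03 e of charge at the transition state, and partner A has taken up 0.03 e of charge at the transition state.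

The energy of the step remains to be asked about. From here on, energies are given in electronic energy at ωB97M-V/def2-TZVP//B3LYP-D3(BJ)/def2-SVP in the gas phase and a barrier is counted from the separated molecules, unless something else is named. The overall change from the two partners to the product is a reaction energy that comes to -47.7 kcal/mol in electronic energy between the separate, relaxed molecules of the two sides at ωB97M-V/def2-TZVP//B3LYP-D3(BJ)/def2-SVP in the gas phase. How high is the climb to the saddle point? With the saddle point and the minima on both sides kept as optimised at B3LYP-D3(BJ)/def2-SVP, the barrier in electronic energy above the separated molecules in the gas phase comes to 3.9 kcal/mol at B3LYP-D3(BJ)/def2-SVP, 5.5 kcal/mol at M06-2X/6-31G(d), 2.5 kcal/mol at PBE0-D3(BJ)/def2-SVP, 11.2 kcal/mol at ωB97X-D/def2-TZVP and 9.3 kcal/mol at ωB97M-V/def2-TZVP. The blind forecast of 13.0 kcal/mol for the barrier in electronic energy above the separated molecules at ωB97M-V/def2-TZVP//B3LYP-D3(BJ)/def2-SVP in the gas phase proved 3.7 kcal/mol too high.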